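The reaction `O=[c:1]1[o:3][n:5][c:4](-[c:7]2ccc(-c3cccc(F)c3)nc2)[o:2]1>>O=[C:1]=[O:3].Fc1cccc(-c2cc[c:7]([N:5]=[C:4]=[O:2])cn2)c1` starts from a five-membered ring of C1, O3, N5, C4 and O2. C1 bears an exocyclic carbonyl oxygen, N5 sits between O3 and C4, and C4 carries a pyridine ring through C7. That pyridine ring bears a fluorophenyl group at a remote position. As drawn, C7-C4, N5-O3 and C1-O2 break and C7-N5 forms, so the pyridine ring moves from C4 to N5 while C1 departs with O3 as carbon dioxide.

The step drawn here, read from left to right, is a loss of carbon dioxide from a dioxazolone to an isocyanate (the Lossen type).

From the structures, the barrier should depend mainly on the weak nitrogen-oxygen bond and on the opening of the ring. The forecaster reasoned that the pyridine nitrogen would slow the migration slightly. It judged the fluorophenyl group too remote to matter much. The forecaster expected a strongly negative reaction energy, and it reasoned that cumulated double bonds and a strong carbon-nitrogen bond would replace the fragile nitrogen-oxygen bond and the ring.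

Energies are given in electronic energy at ωB97M-V/def2-TZVP//B3LYP-D3(BJ)/def2-SVP in the gas phase, unless something else is named, and a barrier is counted from the reactant at its lowest located minimum. The calculation finds a barrier in electronic energy above the reactant at its lowest located minimum at ωB97M-V/def2-TZVP//B3LYP-D3(BJ)/def2-SVP in the gas phase that comes to 44.8 kcal/mol. The blind forecast of 33.0 kcal/mol for the barrier in electronic energy above the reactant at its lowest located minimum at ωB97M-V/def2-TZVP//B3LYP-D3(BJ)/def2-SVP in the gas phase came out 11.8 kcal/mol too low.

The first correction yields a barrier in electronic energy with zero-point energy above the reactant at its lowest located minimum at ωB97M-V/def2-TZVP//B3LYP-D3(BJ)/def2-SVP in the gas phase that comes to 41.6 kcal/mol. Next in line stands a barrier in enthalpy above the reactant at its lowest located minimum at ωB97M-V/def2-TZVP//B3LYP-D3(BJ)/def2-SVP in the gas phase that comes to 42.4 kcal/mol. The following entry is a barrier in free energy (harmonic, 1 atm) above the reactant at its lowest located minimum at ωB97M-V/def2-TZVP//B3LYP-D3(BJ)/def2-SVP in the gas phase that comes to 40.3 kcal/mol. Seen as a shift, going from electronic energy to free energy (harmonic, 1 atm) at B3LYP-D3(BJ)/def2-SVP in the gas phase lowers the barrier, counted from the reactant at its lowest located minimum, by 4.5 kcal/mol.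

The treatment of low modes after Grimme places each vibration's entropy between that of a harmonic oscillator and that of a free rotor, the softer the vibration, the closer to the rotor, while zero-point energy and enthalpy stay harmonic. This treatment yields a barrier in free energy (low modes after Grimme, 1 atm) above the reactant at its lowest located minimum at ωB97M-V/def2-TZVP//B3LYP-D3(BJ)/def2-SVP in the gas phase that comes to 40.7 kcal/mol. The other standard state gives a barrier in free energy (harmonic, 1 M) above the reactant at its lowest located minimum at ωB97M-V/def2-TZVP//B3LYP-D3(BJ)/def2-SVP in the gas phase that comes to 40.3 kcal/mol and a barrier in free energy (low modes after Grimme, 1 M) above the reactant at its lowest located minimum at ωB97M-V/def2-TZVP//B3LYP-D3(BJ)/def2-SVP in the gas phase that comes to 40.7 kcal/mol.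

A second starting point for the count yields a barrier in electronic energy above the minimum at the reactant end of the path at ωB97M-V/def2-TZVP//B3LYP-D3(BJ)/def2-SVP in the gas phase that comes to 44.5 kcal/mol.

The step then leads to its products. The path has a reaction energy in electronic energy between the minima at the two ends of the path at ωB97M-V/def2-TZVP//B3LYP-D3(BJ)/def2-SVP in the gas phase that comes to -41.2 kcal/mol. The step also has a reaction energy in electronic energy between the separate, relaxed molecules of the two sides at ωB97M-V/def2-TZVP//B3LYP-D3(BJ)/def2-SVP in the gas phase that comes to -38.5 kcal/mol. The geometry method gives a reaction energy in electronic energy between the minima at the two ends of the path at B3LYP-D3(BJ)/def2-SVP in the gas phase that comes to -46.5 kcal/mol. The blind forecast of -68.0 kcal/mol for the reaction energy in electronic energy between the separate, relaxed molecules of the two sides at ωB97M-V/def2-TZVP//B3LYP-D3(BJ)/def2-SVP in the gas phase came out 29.5 kcal/mol too low.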